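Which bonds change in the step `COC(=O)[c:5]1c(=O)o[cH:6][cH:3][cH:8]1.COC[CH:2]=[CH2:9]>>COC[C@H:2]1[C@H:6]2OC(=O)[C@:5](C(=O)OC)([CH:8]=[CH:3]2)[CH2:9]1`, between which labelled atoms, and what becomes of its barrier from one kind of calculation to the other? The step drawn here, read from left to right, is a Diels-Alder reaction of a 2-pyrone with an alkene. In the pyrone `COC(=O)[c:5]1[cH:8][cH:3][cH:6]oc1=O`, C5 bears the methyl ester group and is bonded to the lactone carbonyl carbon of the six-membered ring. C6, the other reacting atom of that ring, bears one hydrogen and is bonded to the ring oxygen. C8 and C3 link these two atoms along the carbon side of the ring, each with one hydrogen, and the ring as drawn has its carbon-carbon double bonds at C5-C8 and C3-C6. In the alkene `[CH2:9]=[CH:2]COC`, C9 is a terminal methylene, and C2 bears one hydrogen and the methoxymethyl group. Two bonds form: C5-C9 joins the ester-bearing carbon to the methylene end, and C6-C2 joins the oxygen-bearing ring carbon to the carbon with the methoxymethyl group. C9-C2 drops to a single bond, C5-C8 and C3-C6 each drop to a single bond, and C8-C3 rises to a double bond. The new ring is a carbocycle of six atoms, C5, C9, C2, C6, C3 and C8, bridged between C5 and C6 by the lactone unit. C5 now bears four carbon neighbours, C9 two hydrogens, C6 a hydrogen and the oxygen, and C2 a hydrogen and the methoxymethyl group. Geometries from B3LYP-D3(BJ)/def2-SVP; on them electronic energies in the gas phase, barriers from the separated molecules. From B3LYP/def2-SVP to B3LYP-D3(BJ)/def2-SVP this step's barrier goes from 23.4 kcal/mol to 12.4 kcal/mol: by -11.0 kcal/mol. Among the 180 steps of its class computed alike the median move is -12.4 kcal/mol; between -13.5 kcal/mol and -11.0 kcal/mol lie eight of ten: this step lies at the upper edge of that span. Add the class's median to a barrier at B3LYP/def2-SVP: in eight of ten or more of these steps the sum lay within 1.4 kcal/mol of the barrier at B3LYP-D3(BJ)/def2-SVP; on a next step of the class allow for as much. If nothing is added, this step's barrier at B3LYP/def2-SVP is 11.0 kcal/mol off the one at B3LYP-D3(BJ)/def2-SVP; once the median is added the distance is 1.4 kcal/mol (the sum: 11.0 kcal/mol): within the allowance. This step is one of the 180 steps counted.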